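`ClC(Cl)(Cl)[C:3]([O:8][C@@H:4](Cc1ccccc1)[CH:7]=[CH2:1])=[NH:5]`

Take the structures first, and you will see what sits on each reacting atom. C3 carries a trichloromethyl group, a single bond to O8 and a double bond to N5. N5 bears one hydrogen. O8 leads on to C4, and C4 carries a benzyl group and one hydrogen. C4 is also joined to C7, and C7 is double-bonded to the terminal carbon C1. Here is the step as drawn: `ClC(Cl)(Cl)[C:3]([O:8][C@@H:4](Cc1ccccc1)[CH:7]=[CH2:1])=[NH:5]>>ClC(Cl)(Cl)[C:3](=[O:8])[NH:5][CH2:1]/[CH:7]=[CH:4]/Cc1ccccc1`. The step drawn here, read from left to right, is a [3,3]-sigmatropic rearrangement of an allylic imidate to an amide (the Overman type).

What must change? N5-C1 forms and O8-C4 breaks. C3-O8 rises to a double bond, while N5-C3 drops to a single bond. C4-C7 rises to a double bond, while C7-C1 drops to a single bond. Count the atoms N5, C3, O8, C4, C7 and C1, and you have the ring of six atoms in which all of this happens; at the saddle point that ring is a chair.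

What would you forecast from these structures alone? The forecaster reasoned that the trichloromethyl group would draw electron density from C3. It expected that pull to weaken O8-C4 and make O8 a better leaving group. It expected the trichloromethyl group to bring the barrier below that of a parent without the group. The forecaster reasoned that O8-C4 would change before N5-C1. The forecaster judged the step to be strongly exothermic, and it concluded that the transition state should lie early. It pictured a single saddle point with no intermediate, so it expected the path to run in one stage.

Now to the calculation. Barriers are counted from the minimum at the reactant end of the path; unless something else is named they are given in electronic energy, in the gas phase, at B3LYP-D3(BJ)/def2-SVP. The charges are IAO charges and the bond orders are of Wiberg's kind, in the IAO basis.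

Where does the transition state lie? The transition state comes at 41% of the stretch of the path in which the bonds change. Keep your eye on N5-C1 and O8-C4: at 41% of the stretch of the path in which the bonds change the electronic energy at B3LYP-D3(BJ)/def2-SVP in the gas phase is 28.4 kcal/mol above the minimum at the reactant end of the path, with N5-C1 at 2.25 Å (bond order 0.28), O8-C4 at 1.99 Å (0.35). The blind forecast that the transition state would be early does not hold: judged by how far the bond changes have come at the transition state, 44% on average (under 40% early, over 60% late), the transition state is central; the per cent of the stretch says where it lies on the way, which is another measure.

How high is this saddle point? The climb comes to a 34.3 kcal/mol barrier in electronic energy above the minimum at the reactant end of the path at ωB97M-V/def2-TZVP//B3LYP-D3(BJ)/def2-SVP in the gas phase. Right beside it stands a 28.4 kcal/mol barrier in electronic energy above the minimum at the reactant end of the path at B3LYP-D3(BJ)/def2-SVP in the gas phase. The blind forecast of 26.0 kcal/mol for the barrier in electronic energy above the minimum at the reactant end of the path at B3LYP-D3(BJ)/def2-SVP in the gas phase was 2.4 kcal/mol too low.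

Do N5-C1 and O8-C4 change together, or one after the other? The blind forecast that O8-C4 would change before N5-C1 along the path holds: along the path O8-C4 changes before N5-C1. O8-C4 reaches half of its change at 34% of the stretch of the path in which the bonds change, and N5-C1 reaches half of its change at 57% of that stretch.

How many stages does the path have? The blind forecast that the path would run in one stage holds: the path has a single stage.

Turn once more to N5-C1 and O8-C4: at 98% of the stretch of the path in which the bonds change the electronic energy at B3LYP-D3(BJ)/def2-SVP in the gas phase is 3.9 kcal/mol above the minimum at the reactant end of the path, with N5-C1 at 1.54 Å (bond order 0.91), O8-C4 at 2.46 Å (0.03). The point at 98% of that stretch is not the path's end: its energy stands 23.4 kcal/mol above the minimum at the product end of the path. The calculation gives a reaction energy in electronic energy between the minima at the two ends of the path at B3LYP-D3(BJ)/def2-SVP in the gas phase that comes to -19.5 kcal/mol.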